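The one substituent on `[CH2:1]=[CH:8]/[CH:9]=[CH:7]\[C:4](=[CH2:5])C(N)=O` is a primary amide group, and it sits on C4, an inner carbon of the reacting chain. Read along that chain, the carbons run C5, C4, C7, C9, C8, C1. C5 and C1 are the two ends, each a methylene end with two hydrogens and no other group on it. C4 holds the amide through the carbonyl carbon of that group and has no hydrogen. C7, C9 and C8 carry one hydrogen each, so C7 is the chain carbon next to the substituted position. As drawn, the chain has three carbon-carbon double bonds, with one single bond between each neighbouring pair.

In the reaction the two ends of the chain meet, and C1-C5 forms. In the same step, C4-C5, C9-C7 and C1-C8 each drop to a single bond, while C7-C4 and C8-C9 each rise to a double bond. The bonds to hydrogen and the bonds inside the amide group stand on the list of changes nowhere, and the reactant and the product are isomers.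

The product is `NC(=O)[C:4]1=[CH:7][CH:9]=[CH:8][CH2:1][CH2:5]1`, which has a six-membered ring made up of carbon atoms alone. Going round that ring, the atoms run C4, C7, C9, C8, C1, C5. The two ring double bonds are neighbours, joined by one single bond. The amide group stays on C4, which is now a ring carbon at one end of that pair of double bonds. C1 and C5, the old chain ends, are now the two neighbouring methylene carbons of the ring, and C5 is attached to the carbon that bears the amide.

For this reaction's class there is a card, counted over 39 reactions that we computed ourselves; as drawn, each is a 6 pi electrocyclic ring closure, and each has a path that joins its two ends; all of them start from a 2-substituted hexatriene. A barrier counts from the minimum at the reactant end of the path; all energies are electronic, at ωB97M-V/def2-TZVP//B3LYP-D3(BJ)/def2-SVP in the gas phase. Eight of ten barriers of the card lie between 21.2 kcal/mol and 24.1 kcal/mol; the median is 22.8 kcal/mol. As an estimate for a member left out, the median of the others has a mean absolute error of 1.0 kcal/mol; for 90% of the members it lies within two kcal/mol. For this reaction the estimate, the median of the other members, is 22.9 kcal/mol. Its calculated barrier is 22.4 kcal/mol. That lies inside the span of the card's middle eight tenths. The estimate missed by 0.5 kcal/mol, too high; that is about as large as the card's mean error of 1.0 kcal/mol. At the saddle point, C1-C5: between 2.27 Å and 2.29 Å in eight of ten of the card's reactions, 2.28 Å by the card's estimate, 2.29 Å in the calculation. The saddle point is early, judged by how far the bond changes have come.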